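Start at the reactant end of the path, where every bond still stands as drawn: `O=[C:1]1[CH2:6][CH:3]=[CH:5][C@@H:9](c2ccccn2)[O:7]1>>O=[C:1]=[O:7].c1ccc(/[CH:9]=[CH:5]\[CH:3]=[CH2:6])nc1`. The step drawn here, read from left to right, is a retro-hetero-Diels-Alder loss of carbon dioxide from a 3,6-dihydro-2-pyranone to a diene.

The reactant, `O=[C:1]1[CH2:6][CH:3]=[CH:5][C@@H:9](c2ccccn2)[O:7]1`, is one six-membered ring made of five carbons and one oxygen, with a pyridine ring attached to it. Walk round the ring from the carbonyl carbon. C1 carries the carbonyl oxygen and is bonded to the ring oxygen O7 on one side and to the methylene carbon C6 on the other. C6 is joined to C3, C3 is double-bonded to C5, and C5 is joined to C9. C9 is bonded to O7, and that completes the ring. C3 and C5 carry one hydrogen each, and C6 carries two. C9 is the one ring carbon with a substituent: it holds a hydrogen and the pyridine ring, attached through the pyridine carbon next to the nitrogen. As drawn, C9 is a stereocentre. No other group sits on the ring.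

Now the bonds. Two bonds break in this step, C6-C1 and C9-O7, and no bond forms between atoms that were apart. The fragment that leaves holds C1, O7 and the carbonyl oxygen. In it, O7-C1 rises to a double bond, and the fragment is carbon dioxide, `O=C=O`. The four carbons C6, C3, C5 and C9 stay joined as a chain. Along that chain, C6-C3 rises to a double bond, C5-C9 rises to a double bond, and C3-C5 drops to a single bond. The chain is then the diene `[CH2:6]=[CH:3]/[CH:5]=[CH:9]\c1ccccn1`, with C6 as its methylene end and the pyridine ring still on C9. The stereocentre at C9 is gone in this product, and the new double bond between C5 and C9 is drawn cis, with the pyridine ring on C9 and the vinyl group on C5 on the same side. None of the bonds to hydrogen change, and none of the bonds inside the pyridine ring are among those that change. To a synthetic chemist, the drawing reads as a ring giving up carbon dioxide and opening to a chain.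

Energies are electronic, at B3LYP-D3(BJ)/def2-SVP in the gas phase, counted from the minimum at the reactant end of the path; how far a bond has come means the share made of its change in Wiberg bond order between the path's two ends. 39.8 kcal/mol is the barrier, -2.2 kcal/mol the reaction energy. The saddle point has C6-C1 at 1.75 Å (bond order 0.64) and C9-O7 at 2.26 Å (bond order 0.23). On the mean the two breaking bonds have come 55% of their way at the saddle point; the 409 steps of its class computed alike show a median of 53%, eight of ten between 50% and 56%: this step lies at the upper edge of that span, within a point of its end. Halved at the median of their reaction energies, -0.4 kcal/mol, these steps show a median of 53% at the saddle points of the half with the lower reaction energies and of 54% in the other half: within a point of each other: in this class the two halves do not part; this step is of the half with the lower reaction energies. Beside two other classes computed alike, from the most downhill on, each with its median reaction energy and the median of how far the bonds have come at its saddle points: 45 steps of the kind an addition of a singlet carbene to an alkyne (a cyclopropene forms): -66.8 kcal/mol, 26%; 32 steps of the kind a cycloreversion of a primary ozonide to a carbonyl oxide and a carbonyl compound: -10.1 kcal/mol, 54%; this step's own class, 409 steps: -0.4 kcal/mol, 53%. Of every 100 steps of this step's class 0 have the bond in C6-C1's place further along at the saddle point, 100 the one in C9-O7's place, and in 0 the two are level or no call can be made; in this step C9-O7 is the further along. Within 3 points of the median of this step's class: there lie eight of ten or more of its steps, and so much a next step of the class has to allow for. With the geometries unchanged, a better level, ωB97M-V/def2-TZVP, gives this step a barrier of 48.4 kcal/mol. ωB97M-V/def2-TZVP also gives this step a reaction energy of +2.9 kcal/mol, though there it is not clearly the better level. Whether the step is uphill or downhill therefore depends on the level.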